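Which groups sit on the reacting atoms of `CC(C)(C)[C:3]#[N+:1][N-:4]C.FC(F)(F)[C:6]#[CH:8]>>CC(C)(C)[c:3]1[n:1][n:4](C)[c:6](C(F)(F)F)[cH:8]1`? In `C[N-:4][N+:1]#[C:3]C(C)(C)C`, C3 bears a tert-butyl group, N4 bears a methyl group, and N1 stands between them. In `[CH:8]#[C:6]C(F)(F)F`, C6 bears a trifluoromethyl group and C8 a hydrogen.

As drawn, from left to right, this step is a 1,3-dipolar cycloaddition of a nitrile imine to an alkyne.

What is each molecule as drawn? The nitrile imine is an open chain of C3, N1 and N4, with a triple bond C3-N1, a formal positive charge on N1 and a formal negative charge on N4. The alkyne has its triple bond C8-C6 at the end of the molecule. The product, `Cn1nc(C(C)(C)C)cc1C(F)(F)F`, is a pyrazole, a ring of five atoms with no formal charge.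

Which bonds are new and which are gone? Two bonds form: C3-C8 and N4-C6. They close the ring C3, N1, N4, C6, C8. No pair of bonded atoms comes apart: C3-N1 and C8-C6 are triple on the left side and double in the Kekulé form of the ring.

Which groups are ring neighbours on the product side? The methyl group on N4 and the trifluoromethyl group on C6 stand on adjacent ring atoms. C8, with its hydrogen, lies between C3 and C6.

Electronic energies in the gas phase are used throughout; reaction energies are differences between the separate, relaxed molecules of the two sides; both levels are run on one set of geometries, from B3LYP-D3(BJ)/def2-SVP. At B3LYP-D3(BJ)/def2-SVP this step's reaction energy is -118.8 kcal/mol; at B3LYP-D3(BJ)/def2-TZVP it is -108.7 kcal/mol; the shift is +10.1 kcal/mol. Among the 384 steps counted for this class, the same change of level shifts the reaction energy by +8.7 kcal/mol in the median, by +7.9 kcal/mol to +10.2 kcal/mol in eight of ten; this step, one of those counted, lies inside that span. With a further step of this class in hand, add 8.7 kcal/mol to the value at B3LYP-D3(BJ)/def2-SVP, and the result estimates its reaction energy at B3LYP-D3(BJ)/def2-TZVP, with a margin of 1.5 kcal/mol (how far the span above reaches from its median); such a margin covers the move from one level to the other and says nothing of the error left at the second. For this step the rule yields -118.8 kcal/mol plus 8.7 kcal/mol, that is -110.1 kcal/mol; the value computed at B3LYP-D3(BJ)/def2-TZVP is -108.7 kcal/mol, 1.4 kcal/mol away, inside the margin.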